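`C1CO[B:2]([CH2:9][C:6]#[CH:7])O1.c1coc(C[CH:5]=[O:1])n1`

On the board goes a ring of six reacting atoms: O1, C5, C7, C6, C9, B2, and back to O1. The whole step, written out, is `C1CO[B:2]([CH2:9][C:6]#[CH:7])O1.c1coc(C[CH:5]=[O:1])n1>>c1coc(C[C@@H:5]([CH:7]=[C:6]=[CH2:9])[O:1][B:2]2OCCO2)n1`.

On the left we have `[CH:7]#[C:6][CH2:9][B:2]1OCCO1`. Its boron atom B2 stands in a five-membered ring with two oxygens and carries the methylene carbon C9. C9 is joined to C6, and C6 shares a triple bond with C7, which bears a hydrogen. The partner is `[O:1]=[CH:5]Cc1ncco1`: the carbonyl carbon C5 bears a hydrogen, is double-bonded to O1, and is linked through one methylene carbon to a five-membered ring with oxygen and nitrogen in it. On the right stands `[CH2:9]=[C:6]=[CH:7][C@H:5](Cc1ncco1)[O:1][B:2]1OCCO1`, where C5 carries both C7 and O1, O1 is bound to B2, and C7, C6 and C9 lie in a row joined by two double bonds.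

The step drawn here, read from left to right, is a propargylboration of an aldehyde, in which the far end of the triple bond takes the carbonyl carbon over a ring of six.

Reading the drawing, C7-C5 forms, B2-O1 forms and C9-B2 breaks. O1-C5 drops to a single bond, and C6-C9 rises to a double bond. The drawing leaves open how these changes are spaced along the path.

Two conventions go on the board beside it. Unless the sentence names something else, read every energy as electronic energy at B3LYP-D3(BJ)/def2-SVP in the gas phase and every barrier as measured from the complex of the two partners. Also, the charges are IAO charges and the bond orders are of Wiberg's kind, in the IAO basis.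

We now walk the path from the reactant end, with our eyes on B2 and O1. 26% into the stretch of the path in which the bonds change, the electronic energy at B3LYP-D3(BJ)/def2-SVP in the gas phase stands at 7.0 kcal/mol above the complex of the two partners; C7-C5 is 2.81 Å long (bond order 0.05), B2-O1 is 1.83 Å long (0.39), C9-B2 is 1.62 Å long (0.87).

Where does the transition state lie? 57% of the stretch of the path in which the bonds change lies before the transition state, and judged by how far the bond changes have come, the transition state is early. How high is it? The climb comes to a 10.1 kcal/mol barrier in electronic energy above the complex of the two partners at B3LYP-D3(BJ)/def2-SVP in the gas phase. Beside it stands a 12.5 kcal/mol barrier in electronic energy above the complex of the two partners at ωB97M-V/def2-TZVP//B3LYP-D3(BJ)/def2-SVP in the gas phase.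

Which of the two new bonds has come further there? At the transition state, B2-O1 is further along than C7-C5. And where does C9-B2 stand at that moment? At the transition state, C9-B2 is less advanced than B2-O1.

Now the sequence along the path. Do B2-O1 and C9-B2 change together or one after the other? Along the path B2-O1 changes before C9-B2. In figures, B2-O1 is half changed at 43% of the stretch of the path in which the bonds change, and C9-B2 is half changed at 70% of that stretch. The path has a single stage.

Past the saddle point we look at C9 and B2 again, and at C7 and C5. 97% into the stretch of the path in which the bonds change, the electronic energy at B3LYP-D3(BJ)/def2-SVP in the gas phase stands at 19.2 kcal/mol below the complex of the two partners; C7-C5 is 1.54 Å long (bond order 0.94), B2-O1 is 1.37 Å long (1.08), C9-B2 is 2.38 Å long (0.11). The point at 97% of that stretch is not the path's end: its energy stands 16.6 kcal/mol above the minimum at the product end of the path. For the whole step, the calculation gives a reaction energy of -35.8 kcal/mol in electronic energy between the minima at the two ends of the path at B3LYP-D3(BJ)/def2-SVP in the gas phase.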